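What the forecaster had in front of it was a pair of structures and the list of bonds that change. What it lacked was every number from the calculation, every energy and every distance. The drawn step is `FC(F)[C:5]#[N+:9][S-:4].COC[CH:2]=[C:3](C)C>>COC[C@H:2]1[C:5](C(F)F)=[N:9][S:4][C:3]1(C)C`. The step drawn here, read from left to right, is a 1,3-dipolar cycloaddition of a nitrile sulfide to an alkene. Partner A is `FC(F)[C:5]#[N+:9][S-:4]`, which bears S4, C5 and N9, and partner B is `COC[CH:2]=[C:3](C)C`, which bears C2 and C3.

Start with the drawing. In partner A, C5 carries the difluoromethyl group and is triple-bonded to N9, which bears the formal positive charge, while S4 at the far end bears the formal negative charge. In partner B, C2 and C3 are joined by a double bond. C2 carries a methoxymethyl group and one hydrogen, and C3 carries two methyl groups. Two bonds form: C5-C2 and S4-C3. C2-C3 drops to a single bond, and C5-N9 is drawn triple on the left and double on the right. The product is a five-membered ring that holds the sulfur, the nitrogen and three carbons.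

From these structures the forecaster reasoned that the difluoromethyl group should pull electron density out of partner A and lower its acceptor orbital. It reasoned that the two methyl groups on C3 should raise the donor orbital of partner B. The forecaster concluded that the two partners should be well matched and that this pairing should ease the barrier. The forecaster assumed that partner A would be a reactive molecule by nature. It expected a strongly exothermic step because the product would gain a strong carbon-carbon single bond plus a carbon-sulfur bond. The forecaster pictured C5-C2 as the tighter contact at the transition state because the finished carbon-carbon bond would be short. It expected S4-C3 to be the looser contact because the sulfur-carbon bond would be longer in the product and sulfur would be a large atom. The forecaster concluded that such a strongly exothermic step should have a transition state resembling the separated molecules more than the ring, and that it should be early.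

Now the calculation. Once the structures are optimised, the path runs in one stage, and the saddle point on that path carries a single imaginary frequency of 293i cm-1. Unless something else is named, an energy here is an electronic energy at ωB97M-V/def2-TZVP on geometries from B3LYP-D3(BJ)/def2-SVP in the gas phase, and a barrier is counted from the separated molecules. How high is the climb to that saddle point? The calculation gives a barrier of 6.6 kcal/mol in electronic energy above the separated molecules at ωB97M-V/def2-TZVP//B3LYP-D3(BJ)/def2-SVP in the gas phase. The blind forecast of 11.0 kcal/mol for the barrier in electronic energy above the separated molecules at ωB97M-V/def2-TZVP//B3LYP-D3(BJ)/def2-SVP in the gas phase came out 4.4 kcal/mol too high. Over the full step, the balance comes to a reaction energy of -62.5 kcal/mol in electronic energy between the separate, relaxed molecules of the two sides at ωB97M-V/def2-TZVP//B3LYP-D3(BJ)/def2-SVP in the gas phase.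

The next question is the geometry of the saddle point, starting with the carbon-carbon contact. The optimised structure has C5-C2 at 2.23 Å at the transition state. The forecast of 2.25 Å for C5-C2 came out 0.02 Å too long, which counts as a hit. Then comes the contact between sulfur and carbon, where the same structure has S4-C3 at 3.05 Å. The forecast of 2.65 Å for S4-C3 came out 0.40 Å too short. The finished ring carries C5-C2 at 1.52 Å at the product end of the path and S4-C3 at 1.89 Å.

Two orbital gaps can be set side by side. The gap from the HOMO of partner A to the LUMO of partner B at B3LYP-D3(BJ)/def2-SVP, 6.9 eV, is larger than the gap from the HOMO of partner B to the LUMO of partner A at B3LYP-D3(BJ)/def2-SVP, 5.1 eV. To follow the electrons, two further measures help. By bond order is meant the Wiberg bond order in the IAO basis, by charge the IAO charge, at B3LYP-D3(BJ)/def2-SVP. Between the partners, partner B has given up 0.09 e of charge at the transition state, and partner A has taken up 0.09 e of charge at the transition state. At the sulfur the calculation goes from -0.04 e on S4 at the reactant end of the path to -0.01 e on S4 at the transition state.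

How far have the bonds come at the saddle point? The two forming bonds appear as C5-C2 with a bond order of 0.26 and S4-C3 with a bond order of 0.17. Beside them stand C5-N9 with a bond order of 2.16 and C2-C3 with a bond order of 1.60. In terms of progress, C5-C2 has covered 27% of the way to its product bond order, and S4-C3 has covered 18% of the way to its product bond order. In the motion across the saddle point, C5-C2 makes up 80% of the stretching of the two forming bonds in the imaginary mode, and S4-C3 makes up 20% of the stretching of the two forming bonds in the imaginary mode. The structure has a synchronicity of 0.81 at the transition state. On average the two forming bonds stand at 23% of their change in bond order at the transition state. The blind forecast that the transition state would be early holds: the transition state is early.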